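The question: in the step `CC/[N:9]=[C:1](\COC)[N:4](C)[C:7](C)=O>>CC[N:9](/[C:1](COC)=[N:4]/C)[C:7](C)=O`, which bonds are made and broken, and how high is the barrier that the step has to pass?

C7-N9 forms and C7-N4 breaks. N4-C1 rises to a double bond and C1-N9 drops to a single bond. These four bonds are the whole change; every other bond in the drawing stands on both sides of the arrow.

Read the reactant atom by atom. C1 carries the methoxymethyl group and two nitrogens, N9 through a double bond and N4 through a single bond. N9 carries the ethyl group and has two bonded neighbours, C1 and the ethyl carbon. N4 carries a methyl group and has three neighbours: C1, the methyl carbon and C7. C7 is the carbonyl carbon of the acetyl group, and it keeps its oxygen and its own methyl group on both sides of the arrow.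

Now read the product. N9 has three neighbours, C1, the ethyl carbon and C7, and N4 has two, C1 and the methyl carbon. The acetyl group has therefore passed from one nitrogen to the other across C1, while the ethyl group stays on N9, the methyl group stays on N4 and the methoxymethyl group stays on C1. The double bond at C1 stands to N9 in the reactant and to N4 in the product, the opposite of the acetyl group, which stands on N4 in the reactant and on N9 in the product. Neither structure bears a formal charge and both hold the same atoms, so the step is an isomerisation.

No structure was relaxed in a solvent: each number there rests on single points at the gas-phase geometries and is set against the gas phase; energies are electronic, at B3LYP-D3(BJ)/def2-SVP, the barrier counted from the minimum at the reactant end of the path; 0.5 kcal/mol or less counts as about the same. For this transfer of the acetyl group, the calculation finds a barrier of 30.8 kcal/mol in the gas phase. Acetonitrile lowers the barrier by 2.5 kcal/mol in the conductor-like model and lowers it by 2.3 kcal/mol in SMD. Toluene lowers the barrier by 1.3 kcal/mol in the conductor-like model and lowers it by 1.4 kcal/mol in SMD. In the conductor-like model the barrier comes out 1.2 kcal/mol lower in acetonitrile than in toluene. Charges are IAO charges. The labelled atoms are, as drawn, the acetyl carbon C7, the two nitrogens N4 and N9 and the carbon C1 between them, and the bonds that change at them are C7-N9, which forms, C7-N4, which breaks, N4-C1, which rises to a double bond, and C1-N9, which drops to a single bond. Signs aside, the labelled atoms bear about as much charge at the transition state as at the reactant end of the path. Take 100 steps computed alike whose labelled atoms bear about as much charge, signs aside, at the transition state: acetonitrile in the conductor-like model lowers the barrier in 51 of them, leaves it about the same in 33 and raises it in 16; this step is among the 51 with the lower barrier; in SMD acetonitrile lowers this step's barrier.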